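In `COC[C:7]([C:5](=[OH+])[CH:9]=[CH2:8])=[CH2:3]>>COC[C:7]1=[C:5](O)[CH+:9][CH2:8][CH2:3]1`, the reactant is a cation with its formal positive charge drawn on the oxygen of a protonated carbonyl group. The carbonyl carbon is C5, and its two carbon neighbours are C7 and C9. C9 bears one hydrogen and is double-bonded to the terminal methylene carbon C8, so one arm on C5 is an unsubstituted vinyl group. C7 bears no hydrogen. It is double-bonded to a second terminal methylene carbon, C3, and also carries a methoxymethyl group, in which a methylene is linked through an ether oxygen to a methyl group. This is the one substituent on either arm. Read along the chain, the reacting carbons run C8, C9, C5, C7, C3, with a methylene at each end and the oxygen-bearing carbon at the centre.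

In the product, C8 and C3 are bonded to each other, so the chain has closed to a five-membered ring made of these same carbons. Both former ends are now ring methylene groups with single bonds only. A double bond is drawn between C7 and C5, and the carbon-oxygen bond at C5 is drawn single, so the oxygen has become a hydroxyl group with no formal charge. The formal positive charge now stands on C9, which keeps its one hydrogen and lies next to C5. The methoxymethyl group stays on C7. One bond forms in this step and none breaks, and reactant and product have the same atoms and the same overall charge, so the step is a ring closure of one cation to its isomer. How high is the barrier to this closure?

Energies are electronic, at B3LYP-D3(BJ)/def2-SVP; the barrier is counted from the minimum at the reactant end of the path; each number in a solvent rests on single points at the gas-phase geometries and is set against the gas phase; 0.5 kcal/mol or less counts as about the same. For this ring closure the calculation gives a barrier of 14.3 kcal/mol in the gas phase. With the conductor-like model, acetonitrile raises the barrier by 0.3 kcal/mol; toluene raises it by 0.1 kcal/mol: both count as about the same as in the gas phase. With SMD, acetonitrile lowers the barrier by 0.8 kcal/mol; toluene lowers it by 0.9 kcal/mol. Between the conductor-like model and SMD the barrier differs most for acetonitrile: by 1.1 kcal/mol, SMD's being the lower. Charges are IAO charges. The labelled atoms are, as drawn, the carbonyl carbon C5, its neighbours C7 and C9, and the methylene ends C3 and C8; at them C8-C3 forms, C8-C9 drops to a single bond and C7-C3 drops to a single bond. Signs aside, the labelled atoms bear about as much charge at the transition state as at the reactant end of the path. In every 100 steps computed alike whose labelled atoms bear about as much charge, signs aside, at the transition state, acetonitrile in the conductor-like model lowers the barrier in 51, raises it in 16 and leaves it about the same in 33: this step belongs to the 33 with about the same barrier; in SMD acetonitrile lowers this step's barrier.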